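Start with what sits at the reacting atoms in the drawing: `COC(=O)OC[C:7](C)=[O+:5][BH3-:4]>>COC(=O)OC[C@H:7](C)[O:5][BH2:4]`. As drawn, from left to right, this step is a hydride shift from boron to carbon in the Lewis adduct of a borane and a carbonyl compound. On the left, C7 is the carbonyl carbon of a ketone. It carries a methyl group and a methylene group, and that methylene group is joined through oxygen to a methyl carbonate. O5, the carbonyl oxygen, is double-bonded to C7 and single-bonded to B4, and it bears the formal positive charge. B4 bears the formal negative charge and holds three hydrogens, H4 among them. In the step, H4 passes from B4 to C7: the H4-C7 bond forms and the B4-H4 bond breaks. The C7-O5 bond drops to a single bond. On the right, both formal charges are gone, and B4 holds two hydrogens beside O5. C7 now has four different partners, the former H4, O5, the methyl group and the methylene group, and the product is drawn as a single stereoisomer at that carbon. The geometries are those optimised in the gas phase, and a solvent model enters by single-point energies on them; every barrier here is an electronic energy at B3LYP-D3(BJ)/def2-SVP; a barrier is counted from the reactant at its lowest located minimum. In a conductor-like polarizable continuum model of acetonitrile this step's barrier is 19.0 kcal/mol; in the SMD (solvation model based on density) continuum model of acetonitrile it is 19.5 kcal/mol; the shift with the change of model is +0.5 kcal/mol. Looking at all 257 counted steps of this class, the shift of the barrier has +0.6 kcal/mol as its median and +0.3 kcal/mol to +0.8 kcal/mol as the span of eight in ten; this step, itself counted, lies within that span. As for a further step of this class, the barrier in the conductor-like model of acetonitrile plus 0.6 kcal/mol serves as the estimate of the one in the SMD model of acetonitrile, the margin being 0.3 kcal/mol, the farthest that the span runs from its median; the margin takes up the spread of the shift: how near a continuum model comes to a real solvent is another matter. For the step at hand, 19.0 kcal/mol plus 0.6 kcal/mol gives 19.6 kcal/mol, and the calculation in the SMD model of acetonitrile has 19.5 kcal/mol; the two lie 0.1 kcal/mol apart, inside the margin; had nothing been added, 0.5 kcal/mol would lie between the two.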